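Start with the groups you can read off the drawing, on and next to the reacting atoms of this step: `C[CH:1]=[CH2:5].C[C:3](=O)[O:7]O>>C[C:3](=O)[CH:1](C)[CH2:5][O:7]O`. A carbon-carbon bond forms, a carbon-oxygen bond forms, a carbon-oxygen bond breaks and a carbon-carbon double bond becomes a single bond: this step and the other members of its class, steps that start from two molecules, taken from a public data set and computed anew, share this pattern of bonds. The sorting looks at the changing bonds and at which of them share an atom, at nothing beyond in the molecules; the members hold up to 10 non-hydrogen atoms.

What are the two molecules? The alkene is propene, `[CH2:5]=[CH:1]C`: C1 carries a methyl group and one hydrogen, and C5 is a methylene end with two hydrogens. You meet its partner as peracetic acid, `C[C:3](=O)[O:7]O`. Its C3 is an acyl carbon: it bears a methyl group and a carbonyl oxygen, and it is singly bonded to O7, which carries the hydroxyl oxygen. Which bonds change, then? C3-O7 breaks. C3 joins C1, the alkene carbon with the methyl group: C3-C1 forms. O7 joins the methylene end: O7-C5 forms, and C1-C5 drops to a single bond. Where do you find the ring? At the saddle point, the reacting atoms C1, C5, O7 and C3 form a ring of four atoms. What is new in the product, `C[C:3](=O)[CH:1](C)[CH2:5][O:7]O`? C1 now bears an acetyl group beside its methyl group and hydrogen, and C5 bears a hydroperoxide group.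

Geometries from B3LYP-D3(BJ)/def2-SVP; on them electronic energies in the gas phase, barriers from the separated molecules. The barrier of this step: 53.9 kcal/mol at B3LYP/def2-SVP; 47.4 kcal/mol at B3LYP-D3(BJ)/def2-SVP; the move, -6.5 kcal/mol. Among the 179 steps of its class computed alike the median move is -6.4 kcal/mol; between -8.1 kcal/mol and -5.2 kcal/mol lie eight of ten: this step lies inside that span. The rule to carry over to a next step of this class computed alike: barrier at B3LYP/def2-SVP plus the class's median gives the barrier at B3LYP-D3(BJ)/def2-SVP, within 1.7 kcal/mol for eight of ten or more of the steps counted. This step's own barriers, 53.9 kcal/mol at B3LYP/def2-SVP and 47.4 kcal/mol at B3LYP-D3(BJ)/def2-SVP, differ by 6.5 kcal/mol; with the median added the sum reads 47.5 kcal/mol and misses by 0.1 kcal/mol: within the allowance. This step belongs to the 179 steps counted.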